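Which bonds have to be made and broken? Read them off the labels of this reaction: `C/[CH:6]=[CH:3]/[N-:9][N+:1]#[C:7]c1ccccc1Cl>>C[C@H:6]1[CH:3]=[N:9][N:1]=[C:7]1c1ccccc1Cl`. The step drawn here, read from left to right, is a 1,5-electrocyclisation of an N-vinyl nitrile imine. One bond has to be made: C7-C6 forms. No bond is lost outright. What else differs between the two sides of the arrow? C3-C6 drops to a single bond, N9-C3 rises to a double bond, and C7-N1 drops from a triple to a double bond. Now, what is the molecule on the left? You have an open chain running through C6, C3, N9, N1 and C7, with a formal minus charge on N9 and a formal plus charge on N1. What stands at the ends of that chain? C7 carries a benzene ring with a chlorine on the carbon next to the point of attachment. C6 carries a methyl group and a hydrogen, and the methyl group is drawn trans to N9 across the double bond to C3. And on the right? You get a neutral ring of five atoms, three carbons and two nitrogens. In that product C6 holds four different partners, the methyl group, a hydrogen, C3 and C7, and the drawing gives this stereocentre one configuration. All energies are electronic energies in the gas phase; the two levels differ in how the energy is computed, not in the structures: the geometries are those of B3LYP-D3(BJ)/def2-SVP; reaction energies are differences between the reactant and the product, each at its lowest located minimum. This step's reaction energy is -34.5 kcal/mol at B3LYP-D3(BJ)/def2-SVP and -47.7 kcal/mol at ωB97M-V/def2-TZVP; that is a shift of -13.2 kcal/mol. In this class, with 153 steps counted, shifts run from -12.7 kcal/mol to -10.4 kcal/mol in eight cases of ten, with a median of -11.4 kcal/mol; this step is among those counted and lies under that span. As to a further step of the class, its reaction energy at B3LYP-D3(BJ)/def2-SVP less 11.4 kcal/mol stands for the one at ωB97M-V/def2-TZVP, allowing 1.3 kcal/mol, that span's farthest reach from its median; what the margin covers is the shift's spread among the counted steps, not the error of either level. For this step the rule yields -34.5 kcal/mol less 11.4 kcal/mol, that is -45.9 kcal/mol; the calculation at ωB97M-V/def2-TZVP has -47.7 kcal/mol; the two values lie 1.8 kcal/mol apart, outside the margin; without the median shift the two values lie 13.2 kcal/mol apart.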